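`C/[N+:9]([O-:3])=[CH:4]/c1cccc(Cl)c1.C[C:7]#[CH:2]>>C[N:9]1[O:3][CH:2]=[C:7](C)[C@H:4]1c1cccc(Cl)c1`

`C/[N+:9]([O-:3])=[CH:4]/C1CC1.C[C:7]#[CH:2]>>C[N:9]1[O:3][CH:2]=[C:7](C)[C@@H:4]1C1CC1`

Read from left to right, both reactions drawn here are of one class: each is a 1,3-dipolar cycloaddition of a nitrone to an alkyne.

The 3-chlorophenyl member and the cyclopropyl member share the same alkyne, propyne, and the same nitrone core. The alkyne carries a methyl group on C7 and a hydrogen on C2, and C7-C2 is drawn as a triple bond. In the nitrone, N9 carries a methyl group and the positive formal charge, O3 carries the negative formal charge, and N9 is double-bonded to C4, which bears one hydrogen. In both members two bonds form, C4-C7 and O3-C2, and no atom or group leaves. C4-N9 drops to a single bond, and C7-C2 is drawn as a double bond in the product. The one group that is changed sits directly on C4, an atom that gains a bond. In the 3-chlorophenyl member it is a benzene ring with chlorine meta to the point of attachment; in the cyclopropyl member it is a three-membered carbon ring attached through one of its carbons. Each product is a neutral five-membered ring running N9, O3, C2, C7, C4, with methyl groups on N9 and C7 and the changed group on C4, a stereocentre as drawn.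

The barriers are told in electronic energy, in the gas phase; a gap is called only where it is larger than 1.0 kcal/mol; for either member a barrier is the height above the separated molecules; the geometries come from B3LYP-D3(BJ)/def2-SVP for both levels. At B3LYP/def2-SVP, the 3-chlorophenyl member has a barrier of 21.7 kcal/mol and the cyclopropyl member one of 19.7 kcal/mol; the cyclopropyl member's is the lower by 2.0 kcal/mol. At B3LYP-D3(BJ)/def2-SVP the calculation gives 13.2 kcal/mol for the 3-chlorophenyl member and 12.1 kcal/mol for the cyclopropyl member: the two lie 1.1 kcal/mol apart, and the cyclopropyl member has the lower barrier. Going from B3LYP/def2-SVP to B3LYP-D3(BJ)/def2-SVP, the barrier of the 3-chlorophenyl member moves by -8.5 kcal/mol, that of the cyclopropyl member by -7.6 kcal/mol; the cyclopropyl member's barrier less the 3-chlorophenyl member's makes a gap of -2.0 kcal/mol before the change and of -1.1 kcal/mol after, a move of 0.9 kcal/mol. With 266 pairs of 274 reactions of this class counted, barriers move by 7.4 kcal/mol in the median, gaps by 0.6 kcal/mol, each taken without its sign; in eight of ten pairs the gap moves by 1.1 kcal/mol at most; among the 181 pairs with a called gap at B3LYP/def2-SVP the order is the same at B3LYP-D3(BJ)/def2-SVP for 157, the other way round for 2 and too close to call for 22; this pair is one of those counted. Should a further pair of this class come up, the gap at B3LYP-D3(BJ)/def2-SVP is estimated as the gap at B3LYP/def2-SVP, plus or minus 1.1 kcal/mol in eight cases of ten; a single barrier is another matter: its median move, 7.4 kcal/mol, is at least twice the gap's, 0.6 kcal/mol; how true either level is lies outside these numbers. This pair's gap moves by 0.9 kcal/mol, within the 1.1 kcal/mol that eight of ten keep; the order of the two holds, with the cyclopropyl member the lower at B3LYP/def2-SVP as at B3LYP-D3(BJ)/def2-SVP.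

How often such an estimate holds was counted on some computed cases of the class; for further cases it may hold less often.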